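The bonds to settle in `C[C:7]1=[CH:2][C:9](=O)[C@@:6]1(C)c1cccnc1>>C/[C:7]([CH:2]=[C:9]=O)=[C:6](/C)c1cccnc1` are these: C9-C6 breaks, C9-C2 rises to a double bond, C7-C6 rises to a double bond and C2-C7 drops to a single bond. The step drawn here, read from left to right, is an electrocyclic ring opening of a cyclobutenone to a vinylketene. The ring as drawn has four atoms: C7, C2, C9 and C6. C9 carries the carbonyl oxygen, C7 carries a methyl group, and C6 holds a methyl group and the pyridine ring, so the ring bond that goes runs between the carbonyl carbon and the carbon bearing the pyridine ring. On the open side, C9 belongs to the ketene unit, double-bonded to its oxygen and to C2, while C7 and C6 each keep their methyl group.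

Someone who wants this ketene has two questions. How much energy does it take to open the ring, and which end of the step lies lower? A third comes with any computed barrier: how far does the number differ from one level of theory to the next?

The saddle point and the minima on both sides were optimised at B3LYP-D3(BJ)/def2-SVP, and each other level here is a single point on those geometries. Unless something else is named, an energy here is an electronic energy at B3LYP-D3(BJ)/def2-SVP in the gas phase, and a barrier is counted from the minimum at the reactant end of the path. The ring opening has to pass a barrier of 24.5 kcal/mol in electronic energy above the minimum at the reactant end of the path at B3LYP-D3(BJ)/def2-SVP in the gas phase. For the step as a whole, the calculation finds a reaction energy in electronic energy between the minima at the two ends of the path at B3LYP-D3(BJ)/def2-SVP in the gas phase that comes to -0.5 kcal/mol.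

Next in line is a level on the same basis set. The opening here comes out with a barrier of 24.8 kcal/mol in electronic energy above the minimum at the reactant end of the path at B3LYP/def2-SVP//B3LYP-D3(BJ)/def2-SVP in the gas phase. The two ends of the step are separated by a reaction energy in electronic energy between the minima at the two ends of the path at B3LYP/def2-SVP//B3LYP-D3(BJ)/def2-SVP in the gas phase that comes to -0.8 kcal/mol. Set against B3LYP-D3(BJ)/def2-SVP, B3LYP/def2-SVP//B3LYP-D3(BJ)/def2-SVP moves the barrier, counted from the minimum at the reactant end of the path, by 0.4 kcal/mol, which counts as about the same, both in electronic energy in the gas phase.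

Another functional and another basis set come in together. The ring now has to pass a barrier of 26.2 kcal/mol in electronic energy above the minimum at the reactant end of the path at PBE0-D3(BJ)/def2-TZVP//B3LYP-D3(BJ)/def2-SVP in the gas phase. The whole step carries a reaction energy in electronic energy between the minima at the two ends of the path at PBE0-D3(BJ)/def2-TZVP//B3LYP-D3(BJ)/def2-SVP in the gas phase that comes to 1.9 kcal/mol. Set against B3LYP-D3(BJ)/def2-SVP, PBE0-D3(BJ)/def2-TZVP//B3LYP-D3(BJ)/def2-SVP raises the barrier, counted from the minimum at the reactant end of the path, by 1.7 kcal/mol, both in electronic energy in the gas phase.

Then come three levels that share one functional and differ in basis set. The opening has a barrier of 31.0 kcal/mol in electronic energy above the minimum at the reactant end of the path at ωB97X-D/def2-SVP//B3LYP-D3(BJ)/def2-SVP in the gas phase. The step as a whole has a reaction energy in electronic energy between the minima at the two ends of the path at ωB97X-D/def2-SVP//B3LYP-D3(BJ)/def2-SVP in the gas phase that comes to 4.3 kcal/mol. Set against B3LYP-D3(BJ)/def2-SVP, ωB97X-D/def2-SVP//B3LYP-D3(BJ)/def2-SVP raises the barrier, counted from the minimum at the reactant end of the path, by 6.5 kcal/mol, both in electronic energy in the gas phase.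

With the second of the three, the computed opening shows a barrier of 29.6 kcal/mol in electronic energy above the minimum at the reactant end of the path at ωB97X-D/def2-TZVP//B3LYP-D3(BJ)/def2-SVP in the gas phase. Between ring and ketene stands a reaction energy in electronic energy between the minima at the two ends of the path at ωB97X-D/def2-TZVP//B3LYP-D3(BJ)/def2-SVP in the gas phase that comes to 1.9 kcal/mol. Set against B3LYP-D3(BJ)/def2-SVP, ωB97X-D/def2-TZVP//B3LYP-D3(BJ)/def2-SVP raises the barrier, counted from the minimum at the reactant end of the path, by 5.1 kcal/mol, both in electronic energy in the gas phase.

With the third, the ring opening meets a barrier of 30.3 kcal/mol in electronic energy above the minimum at the reactant end of the path at ωB97X-D/6-311+G(d,p)//B3LYP-D3(BJ)/def2-SVP in the gas phase. The full step has a reaction energy in electronic energy between the minima at the two ends of the path at ωB97X-D/6-311+G(d,p)//B3LYP-D3(BJ)/def2-SVP in the gas phase that comes to 3.1 kcal/mol. Set against B3LYP-D3(BJ)/def2-SVP, ωB97X-D/6-311+G(d,p)//B3LYP-D3(BJ)/def2-SVP raises the barrier, counted from the minimum at the reactant end of the path, by 5.8 kcal/mol, both in electronic energy in the gas phase.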